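`O=[C:1]([N:7]=[N+:5]=[N-:6])[c:3]1cccc(-c2ccoc2)c1`

A: The bond to make is C3-N7, the bonds to break are C3-C1 and N7-N5, and the reaction as drawn is `O=[C:1]([N:7]=[N+:5]=[N-:6])[c:3]1cccc(-c2ccoc2)c1>>[N:6]#[N:5].O=[C:1]=[N:7][c:3]1cccc(-c2ccoc2)c1`.

B: The step drawn here, read from left to right, is a Curtius rearrangement. Which atoms do the labels sit on?

A: C1 is the carbonyl carbon, bonded to its oxygen, to the ring carbon C3 and to N7. The azide group is a row of three nitrogens: N7 is attached to C1, N5 is the central one with the formal plus charge, and N6 is the terminal one with the formal minus charge. C3 belongs to the benzene ring, and that ring carries a furan ring in the meta position to C3.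

B: And the oxygen on C1?

A: It stays on C1, doubly bonded on both sides of the arrow. The two rings also keep all their drawn bonds.

B: So C3 leaves C1 and lands on N7, while N5 and N6 leave as `N#N`. One molecule goes in and two come out. What holds everything else?

A: The second product, `O=[C:1]=[N:7][c:3]1cccc(-c2ccoc2)c1`. It contains C1 with its oxygen, N7 and both rings. C1-N7 rises to a double bond, and N5-N6 ends as the triple bond of the nitrogen molecule.

B: Three things are open, then. How high is the barrier? Where on the path does the transition state lie? And do the bonds change together, or one after the other?

A: Let us walk along the path from the reactant end. Unless something else is named, an energy here is an electronic energy at B3LYP-D3(BJ)/def2-SVP in the gas phase, and a barrier is counted from the minimum at the reactant end of the path. By bond order is meant the Wiberg bond order in the IAO basis, by charge the IAO charge.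

B: Take the opening point. Where do the atoms stand there? Watch the gap between C3 and N7, and the azide link N7-N5.

A: 1% into the stretch of the path in which the bonds change, the electronic energy at B3LYP-D3(BJ)/def2-SVP in the gas phase stands at 17.2 kcal/mol above the minimum at the reactant end of the path; C3-N7 is 2.36 Å long (bond order 0.02), C3-C1 is 1.52 Å long (0.94), N7-N5 is 1.35 Å long (1.32).

B: Now the top of the climb. How high is it?

A: The calculation finds a 41.0 kcal/mol barrier in electronic energy above the minimum at the reactant end of the path at B3LYP-D3(BJ)/def2-SVP in the gas phase. Beside it stands a 31.8 kcal/mol barrier in electronic energy above the minimum at the reactant end of the path at ωB97M-V/def2-TZVP//B3LYP-D3(BJ)/def2-SVP in the gas phase.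

B: And where is that top, counted along the bond changes?

A: The transition state lies at 22% of the stretch of the path in which the bonds change. As for its character, judged by how far the bond changes have come, the transition state is early.

B: Look at the same three bonds at that spot. Where do they stand?

A: 22% into the stretch of the path in which the bonds change, the electronic energy at B3LYP-D3(BJ)/def2-SVP in the gas phase stands at 41.0 kcal/mol above the minimum at the reactant end of the path; C3-N7 is 2.12 Å long (bond order 0.18), C3-C1 is 1.56 Å long (0.80), N7-N5 is 1.77 Å long (0.52).

B: What about the sequence? Do the three bonds move as one, or does one of them go its own way?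

A: Along the path the bonds change in one stage. Taken bond by bond, along the path C3-N7 lags behind N7-N5, and along the path N7-N5 changes before C3-C1.

B: Now C3, the atom with one bond going and one bond coming. Where does it stand past the top of the climb, between C1 and N7?

A: 74% into the stretch of the path in which the bonds change, the electronic energy at B3LYP-D3(BJ)/def2-SVP in the gas phase stands at 15.6 kcal/mol below the minimum at the reactant end of the path; C3-N7 is 1.47 Å long (bond order 0.90), C3-C1 is 1.97 Å long (0.12), N7-N5 is 2.55 Å long (0.01). The point at 74% of that stretch is not the path's end: its energy stands 31.0 kcal/mol above the minimum at the product end of the path. For the step as drawn, the calculation gives a -46.6 kcal/mol reaction energy in electronic energy between the minima at the two ends of the path at B3LYP-D3(BJ)/def2-SVP in the gas phase. For steps of this kind the more reliable ωB97M-V/def2-TZVP puts the reaction energy about 8 kcal/mol lower than B3LYP-D3(BJ)/def2-SVP does, which would make it about -55 kcal/mol for this step.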